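The bonds to be made and broken, named by their atom labels, are read from the reaction as drawn: `N#CC[C:1]#[N+:2][N-:5][CH:7]=[CH2:4]>>N#CC[C:1]1=[N:2][N:5]=[CH:7][CH2:4]1`. The step drawn here, read from left to right, is a 1,5-electrocyclisation of an N-vinyl nitrile imine. The one new bond is C1-C4, and no bond is drawn as breaking. On the left stands an open chain with formal charges: C1 is triple-bonded to the positive N2, N2 is bonded to the negative N5, and N5 bears a vinyl group made of C7 and C4. On the right stands a neutral five-membered ring with two adjacent nitrogen atoms. C1-N2, a triple bond on the left, is a double bond on the right. N5-C7 rises to a double bond, and C7-C4 drops to a single bond. C1 carries a cyanomethyl group, C7 one hydrogen and C4, the methylene end of the vinyl group, two hydrogens. Reaction energies are differences between the reactant and the product, each at its lowest located minimum; the energies are electronic, in the gas phase; only the level of the energy changes: the geometries are those of B3LYP-D3(BJ)/def2-SVP. At M06-2X/def2-TZVP this step's reaction energy is -48.2 kcal/mol; at ωB97M-V/def2-TZVP it is -53.1 kcal/mol; that is a shift of -4.9 kcal/mol. Over 133 counted steps of this class, the same change of level shifts the reaction energy by -5.8 kcal/mol in the median, by -6.5 kcal/mol to -5.1 kcal/mol in eight of ten; among those counted, this step lies over that span. Given a further step of the class, the estimate of the reaction energy at ωB97M-V/def2-TZVP is the value at M06-2X/def2-TZVP less 5.8 kcal/mol, with a margin of 0.7 kcal/mol, that span's farthest reach from its median; the margin is on the shift between the two levels alone, not on how accurate either level is. This step by the rule: -48.2 kcal/mol less 5.8 kcal/mol comes to -54.0 kcal/mol; at ωB97M-V/def2-TZVP the calculation gives -53.1 kcal/mol; the difference, 0.9 kcal/mol, is outside the margin.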